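`C/[N:9]=[N+:7](\C)[N-:3]C(=O)C(F)(F)F.C[CH:6]=[CH2:4]>>C[N:9]1[N:7](C)[N:3](C(=O)C(F)(F)F)[C@@H:6](C)[CH2:4]1`

`CCOC(=O)[N-:3]/[N+:7](C)=[N:9]/C.C[CH:6]=[CH2:4]>>CCOC(=O)[N:3]1[N:7](C)[N:9](C)[CH2:4][C@@H:6]1C`

One class holds both reactions shown: taken from left to right as drawn, either one is a 1,3-dipolar cycloaddition of an azimine to an alkene.

One thing separates the two schemes: the group on N3, a trifluoroacetyl group in the trifluoroacetyl member and an ethoxycarbonyl group in the ethoxycarbonyl member. Each member starts from two molecules on its left-hand side. One is an open chain of three nitrogens, N9, N7 and N3, with a double bond between N9 and N7, a formal plus charge on N7 and a formal minus charge on N3. The other is the alkene, with its double bond between C6, the carbon that carries the methyl, and the end carbon C4. On the right-hand side of each member stands a single molecule, a saturated ring of five atoms: N3, N7, N9, C4 and C6. Two bonds are new there: N9-C4 and N3-C6. N9-N7 drops to a single bond, C4-C6 drops to a single bond, and the two formal charges are gone. The changed group sits directly on N3, an atom whose bonds change: on the left-hand side on the negatively charged end of the chain, on the right-hand side on the ring nitrogen bonded to C6. What differs between the two groups, a trifluoromethyl end or an ethoxy end, hangs on the carbonyl carbon, next to N3.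

Both reaction energies are defined alike: the difference between the separate, relaxed molecules of the two sides, with the left-hand side subtracted; gas phase and electronic energy are common to the four reaction energies; lower means further towards the negative; at 1.0 kcal/mol or less apart, two reaction energies are too close to call; the four numbers rest on the structures optimised at B3LYP-D3(BJ)/def2-SVP.

The trifluoroacetyl member has a reaction energy of -49.9 kcal/mol at B3LYP-D3(BJ)/def2-SVP, the ethoxycarbonyl member one of -48.2 kcal/mol; the trifluoroacetyl member's reaction energy is the lower of the two, by 1.7 kcal/mol.

The reaction energies at B3LYP-D3(BJ)/def2-TZVP are -39.1 kcal/mol (the trifluoroacetyl member) and -39.1 kcal/mol (the ethoxycarbonyl member); the two are the same to the tenth: too close to call.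

The difference, the ethoxycarbonyl member's reaction energy less the trifluoroacetyl member's, is itself a reaction energy: that of a formal exchange, the ethoxycarbonyl member's reaction run forwards and the trifluoroacetyl member's run backwards.

Putting B3LYP-D3(BJ)/def2-TZVP in place of B3LYP-D3(BJ)/def2-SVP shifts the trifluoroacetyl member's reaction energy by +10.8 kcal/mol and the ethoxycarbonyl member's by +9.1 kcal/mol; that takes the difference from +1.7 kcal/mol to 0.0 kcal/mol: a change of 1.7 kcal/mol.

Within the class (289 counted pairs from 214 reactions), this change of level shifts a reaction energy by 10.1 kcal/mol and the difference within a pair by 0.6 kcal/mol, median sizes; in eight pairs out of ten the difference changes by at most 1.4 kcal/mol; a lower member can be named at B3LYP-D3(BJ)/def2-SVP in 224 pairs: at B3LYP-D3(BJ)/def2-TZVP the same member is lower in 201, the other in 1, and the call is too close in 22; this pair is part of that count.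

If a further pair from the class is to be judged, the difference at B3LYP-D3(BJ)/def2-SVP is kept as the estimate at B3LYP-D3(BJ)/def2-TZVP, with 1.4 kcal/mol either way covering eight cases out of ten; in 201 of the 224 ranked pairs the lower member stays the same; the 0.6 kcal/mol of a difference compares with 10.1 kcal/mol for a reaction energy on its own: at least double; agreement between the two settings is counted; the accuracy of either level is a separate matter.

Carried over unchanged, this pair's difference would be off by 1.7 kcal/mol, outside the 1.4 kcal/mol allowed; the ranking that can be given at B3LYP-D3(BJ)/def2-SVP, with the trifluoroacetyl member lower, is too close to call at B3LYP-D3(BJ)/def2-TZVP.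

How often such an estimate holds was counted on some computed cases of the class; for further cases it may hold less often.

B3LYP-D3(BJ)/def2-TZVP puts the reaction energies too high: on the same geometries ωB97M-V/def2-TZVP gives -50.6 kcal/mol for the trifluoroacetyl member and -50.2 kcal/mol for the ethoxycarbonyl member.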